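What the forecaster had before it were the two drawn reactants, the drawn product, the bonds that change, and the method at which an answer was wanted. No energy, no length and no bond order of the calculation was available to it. The reaction is `[H]/[N:6]=[CH:4]\C.N[C:9]#[N:2]>>C/[C-:4]=[NH+:6]/[C:9](N)=[N:2]\[H]`, and partner A is `[H]/[N:6]=[CH:4]\C`, which bears C4, N6 and H4, and partner B is `[N:2]#[C:9]N`, which bears N2 and C9. Read off the drawings, N6-C9 forms, H4-N2 forms and C4-H4 breaks. The product carries a formal negative charge on C4 and a formal positive charge on N6. The reacting atoms C4, N6, C9, N2 and H4 close a ring of five atoms at the transition state.

The forecaster reasoned that the hydrogen to be moved sits on a doubly bonded carbon and that its bond to carbon would be strong and not acidic. It reasoned that the negative charge created on carbon would find only weak support from the neighbouring positive nitrogen and the methyl group. The amino group on C9 was thought to help the new amidine unit, but the forecaster judged that this could not make up for the charge on carbon. The product was therefore expected to lie above the starting complex, and the forecaster inferred that the transition state should come late. Both forming bonds were expected to be short at that point. The forecaster also thought that attack of a neutral nitrogen on a nitrile carbon would be sluggish, and it reasoned that the cyclic shift of hydrogen from carbon would add an electronic cost. A high barrier was expected from these considerations.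

The geometry of the saddle point comes before the energies. The optimised structure has H4-N2 measuring 1.36 Å at the transition state, on the way to H4-N2 measuring 1.03 Å at the product end of the path. The blind forecast of 1.30 Å for H4-N2 at the transition state was 0.06 Å too short, which counts as a hit. The second new bond appears as N6-C9 measuring 1.70 Å, against N6-C9 measuring 1.45 Å at the product end of the path. For this distance, the blind forecast of 1.60 Å for N6-C9 at the transition state was 0.10 Å too short, which counts as a hit. The breaking bond is found as C4-H4 measuring 1.40 Å, having started as C4-H4 measuring 1.10 Å at the reactant end of the path. The motion over the saddle point is characterised by a single imaginary frequency of 1404i cm-1. Within that mode, of the stretching of the three forming and breaking bonds in the imaginary mode, H4-N2 makes up 54%, and of the stretching of the three forming and breaking bonds in the imaginary mode, C4-H4 makes up 45%.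

For the height of the saddle point a convention is needed: energies are given in electronic energy at ωB97M-V/def2-TZVP//B3LYP-D3(BJ)/def2-SVP in the gas phase, unless something else is named, and a barrier is counted from the complex of the two partners. The calculation finds a barrier of 46.6 kcal/mol in electronic energy above the complex of the two partners at ωB97M-V/def2-TZVP//B3LYP-D3(BJ)/def2-SVP in the gas phase. The blind forecast of 48.0 kcal/mol for the barrier in electronic energy above the complex of the two partners at ωB97M-V/def2-TZVP//B3LYP-D3(BJ)/def2-SVP in the gas phase was 1.4 kcal/mol too high, which counts as a hit. The far end of the path is reached with a reaction energy of 21.8 kcal/mol in electronic energy between the minima at the two ends of the path at ωB97M-V/def2-TZVP//B3LYP-D3(BJ)/def2-SVP in the gas phase.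

There remains the question of where along the change of bonding the saddle point stands. In what comes next, by bond order is meant the Wiberg bond order in the IAO basis, by charge the IAO charge, at B3LYP-D3(BJ)/def2-SVP. For the transfer of the hydrogen atom, C4-H4 has made 49% of its change in bond order at the transition state, and H4-N2 has made 46% of its change in bond order. For the bond between the two heavy atoms, N6-C9 has made 63% of its change in bond order. Computed over the whole set, on average the three forming and breaking bonds stand at 53% of their change in bond order. As to the position of the transition state, the blind forecast that the transition state would be late does not hold: the saddle point is central.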